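Bonds to make and break in `CCC/[CH:4]=[CH:3]/[CH2:9][O:1][CH:5]=[CH2:6]>>CCC[C@@H:4]([CH2:6][CH:5]=[O:1])[CH:3]=[CH2:9]`: C6-C4 forms and O1-C9 breaks. The step drawn here, read from left to right, is a Claisen-type [3,3]-sigmatropic rearrangement of an allyl vinyl or allyl aryl ether, sulfide or amine. The reactant `[CH2:6]=[CH:5][O:1][CH2:9]/[CH:3]=[CH:4]/CCC` is an ether: O1 carries a vinyl group, C5 and C6, on one side and a chain starting at the methylene C9 on the other. C6 is a methylene end, and C5 holds one hydrogen. Along the chain, C3 holds one hydrogen, and C4 holds one hydrogen and the propyl group, which stands trans to C9 across the C3-C4 double bond. In the product `[CH2:9]=[CH:3][C@H:4]([CH2:6][CH:5]=[O:1])CCC`, an aldehyde, C5-O1 rises to a double bond and C6-C5 drops to a single bond. At the other end, C9-C3 rises to a double bond and C3-C4 drops to a single bond, leaving C3 and C9 as a vinyl group on C4. In the product C4 is a stereocentre, drawn as one enantiomer. The structures are the gas-phase ones throughout, and a solvent model is laid on them in single-point calculations; all barriers rest on electronic energies from B3LYP-D3(BJ)/def2-SVP; the zero of every barrier is the reactant at its lowest located minimum. From the gas phase to a conductor-like polarizable continuum model of acetonitrile this step's barrier goes from 28.5 kcal/mol to 26.7 kcal/mol: a change of -1.8 kcal/mol. Taking the 2,229 counted steps of the class together, the barrier shifts by a median of -1.2 kcal/mol, in eight of ten steps by -2.1 kcal/mol to -0.2 kcal/mol; this step is one of the counted; it lies within that span. Turning to a further step of this class, to get the barrier in the conductor-like model of acetonitrile, take 1.2 kcal/mol off the one in the gas phase, the margin being 1.0 kcal/mol, the span's greatest distance from the median; the margin tells how well the one medium's barrier can stand in for the other's, nothing on the continuum model's accuracy; the margin of this class is larger than half of its median shift (1.0 kcal/mol against 1.2 kcal/mol): in eight of ten counted steps the barrier shifts the same way, by -2.1 kcal/mol at one end and -0.2 kcal/mol at the other. For the step at hand, 28.5 kcal/mol less 1.2 kcal/mol gives 27.3 kcal/mol; the calculation in the conductor-like model of acetonitrile gives 26.7 kcal/mol, a distance of 0.6 kcal/mol, inside the margin; with nothing taken off the gap would be 1.8 kcal/mol.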